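Question: how high is the barrier of the cycloaddition of `CC(=O)[C:3]#[N+:8][O-:2]` to `CC[C:9]#[C:7]C(=O)OC`, and how does the number depend on the level at which the energy is taken?

At the saddle point the reacting atoms C3, N8, O2, C7 and C9 form a ring of five atoms. Three of them come from `CC(=O)[C:3]#[N+:8][O-:2]`, where C3 carries the acetyl group, N8 bears a formal positive charge and O2 a formal negative charge. The other two come from `CC[C:9]#[C:7]C(=O)OC`, where C9 carries the ethyl group and C7 the methyl ester group. Two bonds form: C3-C9 is a new bond, and O2-C7 is a new bond. As drawn, the triple bond C3-N8 is a double bond in the product, and the triple bond C9-C7 is a double bond there as well. The product is `CC[c:9]1[c:3](C(C)=O)[n:8][o:2][c:7]1C(=O)OC`, in which the ethyl group stands next to the acetyl group and the ester group stands next to the ring oxygen.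

The saddle point and the minima on both sides were optimised at B3LYP-D3(BJ)/def2-SVP in the gas phase; every other level enters as a single point on those geometries. What barrier does each level give for this one step? What reaction energy does each give? By how much does each differ from the geometry's own level?

The convention comes before any energy: unless something else is named, an energy here is an electronic energy at B3LYP-D3(BJ)/def2-SVP in the gas phase, and a barrier is counted from the separated molecules. At the geometry's own level the calculation finds a barrier of 8.1 kcal/mol in electronic energy above the separated molecules at B3LYP-D3(BJ)/def2-SVP in the gas phase. With the next level in the series the step has a barrier of 13.4 kcal/mol in electronic energy above the separated molecules at B3LYP/6-31G(d)//B3LYP-D3(BJ)/def2-SVP in the gas phase. The third level yields a barrier of 12.9 kcal/mol in electronic energy above the separated molecules at ωB97M-V/def2-TZVP//B3LYP-D3(BJ)/def2-SVP in the gas phase. The fourth level assigns the step a barrier of 14.1 kcal/mol in electronic energy above the separated molecules at ωB97X-D/6-311+G(d,p)//B3LYP-D3(BJ)/def2-SVP in the gas phase.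

Now the reaction energies, in the same order of levels. The geometry's own level has a reaction energy of -85.1 kcal/mol in electronic energy between the separate, relaxed molecules of the two sides at B3LYP-D3(BJ)/def2-SVP in the gas phase. Next stands a reaction energy of -80.2 kcal/mol in electronic energy between the separate, relaxed molecules of the two sides at B3LYP/6-31G(d)//B3LYP-D3(BJ)/def2-SVP in the gas phase. Then comes a reaction energy of -88.3 kcal/mol in electronic energy between the separate, relaxed molecules of the two sides at ωB97M-V/def2-TZVP//B3LYP-D3(BJ)/def2-SVP in the gas phase. The series closes with a reaction energy of -85.2 kcal/mol in electronic energy between the separate, relaxed molecules of the two sides at ωB97X-D/6-311+G(d,p)//B3LYP-D3(BJ)/def2-SVP in the gas phase.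

There remain the shifts of the barrier against the level of the geometry. In electronic energy in the gas phase, the change from B3LYP-D3(BJ)/def2-SVP to B3LYP/6-31G(d)//B3LYP-D3(BJ)/def2-SVP raises the barrier, counted from the separated molecules, by 5.3 kcal/mol. In electronic energy in the gas phase, the change from B3LYP-D3(BJ)/def2-SVP to ωB97M-V/def2-TZVP//B3LYP-D3(BJ)/def2-SVP raises the barrier, counted from the separated molecules, by 4.8 kcal/mol. In electronic energy in the gas phase, the change from B3LYP-D3(BJ)/def2-SVP to ωB97X-D/6-311+G(d,p)//B3LYP-D3(BJ)/def2-SVP raises the barrier, counted from the separated molecules, by 6.0 kcal/mol.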